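`[H]/N=[CH:4]/[N:8](C)[CH:3]=O`

The ring in which the bonds change has four atoms at the saddle point, H4, C3, N8 and C4, and it belongs to the step `[H]/N=[CH:4]/[N:8](C)[CH:3]=O>>C[N:8]=[C:4]=N.O=[CH2:3]`. A carbon-hydrogen bond forms, a carbon-hydrogen bond breaks, a carbon-nitrogen bond breaks and a carbon-nitrogen single bond becomes a double bond: this pattern the step shares with the other members of its class, steps that start from one molecule, all from two public data sets, all recomputed at one level. Membership goes by the changing bonds and by which of them share an atom, not by what else the molecule bears; the largest member has 10 non-hydrogen atoms. The reactant, `[H]/N=[CH:4]/[N:8](C)[CH:3]=O`, is one open-chain molecule, a formamidine with a methyl group and a formyl group on the same nitrogen, N8. Three carbons stand on N8: the methyl carbon, the formyl carbon C3 and the amidine carbon C4. C4 bears H4, and its double bond runs to a second nitrogen, which carries a hydrogen of its own. C3 bears a hydrogen and a doubly bonded oxygen. H4 passes from the amidine carbon to the formyl carbon: the C3-H4 bond forms and the C4-H4 bond breaks. N8-C3 breaks, and N8-C4 rises to a double bond. The products are two molecules. One is the methylcarbodiimide `C[N:8]=[C:4]=N`, in which C4 bears two double bonds and no hydrogen, and N8 bears the methyl group. The other is formaldehyde, `[CH2:3]=O`, in which C3 bears the former H4, a second hydrogen and the oxygen. One level throughout, B3LYP-D3(BJ)/def2-SVP, gas phase, geometries and harmonic frequencies included; in this class one molecule passes through the saddle point; each barrier is taken from the minimum at the reactant end of the path. A barrier with zero-point energy is the electronic barrier plus the change in the energy that vibrations retain at absolute zero. This step has an electronic barrier of 83.2 kcal/mol; with zero-point energy it stands at 77.7 kcal/mol: a correction of -5.5 kcal/mol. Four in five of 83 counted steps of the class show a correction from -5.1 kcal/mol to -3.6 kcal/mol, median -4.1 kcal/mol; this step's correction lies under that range. The rule to carry over: electronic barrier less 4.1 kcal/mol gives the barrier with zero-point energy, within 1.0 kcal/mol for at least four in five counted steps. 83.2 kcal/mol less 4.1 kcal/mol leaves 79.1 kcal/mol; computed: 77.7 kcal/mol; the gap, 1.4 kcal/mol, lies outside the margin.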